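I start with the drawing alone: `CCC[C:3](=[C:4]=[O:7])[C:6](C)=[O:10].C[CH:5]=[O:1]>>CCC[C:3]1=[C:6](C)[O:10][C@H:5](C)[O:1][C:4]1=[O:7]`. The forecaster reasoned that C4, the central ketene carbon, should be strongly electrophilic. As drawn, from left to right, this step is a [4+2] cycloaddition of an alpha-oxoketene with a carbonyl compound to a 1,3-dioxin-4-one. Partner A is `CCC[C:3](=[C:4]=[O:7])[C:6](C)=[O:10]`, which bears C3, C4, C6, O7 and O10, and partner B is `C[CH:5]=[O:1]`, which bears O1 and C5.

I read the drawing next. C3 carries the propyl group and is joined to C4 and C6. C6 carries a methyl group and O10. C5 carries a methyl group and O1. Two bonds form, O10-C5 and C4-O1, and the product has a ring of six atoms. C6-C3 rises to a double bond. O10-C6 drops to a single bond. C3-C4 drops to a single bond, and so does C5-O1.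

Back to the forecaster's line of thought. The forecaster thought the adjacent ketone should activate C4 further. It thought O1 the more nucleophilic end of its carbonyl. So O1 should attack C4 first. The forecaster judged O10 a weak nucleophile and C5 only moderately electrophilic, so it expected that contact to close later. C4-O1 was expected to be fairly short at the transition state. O10-C5 was expected to remain long there. For the barrier, the forecaster reasoned that the electronic cost should be low. It reasoned that joining two molecules should add an entropy penalty on top. The forecaster reasoned from those two terms to a figure for the barrier. It judged one bond substantially formed and the other far from complete. The overall geometry should then be roughly midway, and the transition state should be central.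

Now the calculation, and I take one question at a time. The path has a single stage. Energies come next. The level is ωB97M-V/def2-TZVP//B3LYP-D3(BJ)/def2-SVP in the gas phase and the energies are given in free energy (harmonic, 1 M), unless something else is named; a barrier is counted from the separated molecules. The whole step carries a reaction energy of -14.6 kcal/mol in free energy (harmonic, 1 M) between the separate, relaxed molecules of the two sides at ωB97M-V/def2-TZVP//B3LYP-D3(BJ)/def2-SVP in the gas phase. For the climb itself I get a 21.5 kcal/mol barrier in free energy (harmonic, 1 M) above the separated molecules at ωB97M-V/def2-TZVP//B3LYP-D3(BJ)/def2-SVP in the gas phase. The blind forecast of 24.0 kcal/mol for the barrier in free energy (harmonic, 1 M) above the separated molecules at ωB97M-V/def2-TZVP//B3LYP-D3(BJ)/def2-SVP in the gas phase lies 2.5 kcal/mol over the calculated value.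

I go to the geometry, one bond at a time. The optimised structure has C4-O1 measuring 2.08 Å at the transition state. The forecast of 1.80 Å for C4-O1 is 0.28 Å shorter than the calculated value. The same structure has O10-C5 measuring 2.21 Å. The forecast of 2.40 Å for O10-C5 is 0.19 Å longer than the calculated value. In the ring as finished I find C4-O1 measuring 1.37 Å at the product end of the path and O10-C5 measuring 1.42 Å.

I want a second measure of these bonds. By bond order is meant the Wiberg bond order in the IAO basis, by charge the IAO charge, at B3LYP-D3(BJ)/def2-SVP. The bond order of O10-C5 at the transition state, 0.15, is smaller than that of C4-O1, 0.21. Inside partner A, the computed structure shows a bond order of 1.17 for C6-C3 at the transition state, a bond order of 1.64 for O10-C6 and a bond order of 1.45 for C3-C4. The ketene oxygen end has a bond order of 2.04 for C4-O7. Partner B shows a bond order of 1.70 for C5-O1. Between the two molecules, partner A has taken up 0.06 e of charge at the transition state, and partner B has given up 0.06 e of charge at the transition state.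

One question remains: where on the path does this structure stand? O10-C5 has covered 15% of the way to its product bond order at the transition state, and C4-O1 has covered 21% of the way to its product bond order. On average the two forming bonds stand at 18% of their change in bond order. The blind forecast that the transition state would be central does not hold: this is an early transition state.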